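`C=C/[CH:2]=[N+:9](\C)[CH2-:7].CO[CH:5]=[CH2:4]`

The bonds at stake are C2-C4 and C7-C5, in `C=C/[CH:2]=[N+:9](\C)[CH2-:7].CO[CH:5]=[CH2:4]>>C=C[C@@H:2]1[N:9](C)[CH2:7][C@H:5](OC)[CH2:4]1`. As drawn, from left to right, this step is a 1,3-dipolar cycloaddition of an azomethine ylide to an alkene.

Let us read the drawing atom by atom. In the left-hand molecule, C2 carries the vinyl group and is double-bonded to N9. N9 carries the methyl group and a formal positive charge, and C7 is a methylene end with a formal negative charge. In the other molecule, C5 carries the methoxy group and is double-bonded to C4, the bare methylene end. C2-C4 forms and C7-C5 forms, so a ring of five atoms closes through C2, N9, C7, C5 and C4. No bond has to break outright. C2-N9 drops to a single bond, and C4-C5 drops to a single bond. The formal charges on N9 and C7 are gone in the product, and C2 and C5 stand there as stereocentres.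

The saddle point in front of us is endo, with methoxy as the reference group on the alkene, and at that saddle point the reacting atoms form a ring of five atoms. We optimise it and the minima on both sides at B3LYP-D3(BJ)/def2-SVP, and each other level is a single point on those geometries. The questions on the board are plain. How high is the barrier at the optimisation level? From which starting point do we count it? What number does each other level put on this saddle point?

Here the level is B3LYP-D3(BJ)/def2-SVP in the gas phase, energies are told in electronic energy and a barrier is measured from the separated molecules, save where something else is named. For the reacting pair the calculation has a 1.7 kcal/mol barrier in electronic energy above the separated molecules at B3LYP-D3(BJ)/def2-SVP in the gas phase. The two partners also meet in a complex, and that minimum offers a second starting point. From there we have a 6.3 kcal/mol barrier in electronic energy above the complex of the two partners at B3LYP-D3(BJ)/def2-SVP in the gas phase. Counted from the complex of the two partners the barrier in electronic energy at B3LYP-D3(BJ)/def2-SVP in the gas phase is 4.6 kcal/mol higher than counted from the separated molecules. One caution: in a basis of this size each partner borrows the other's basis functions once the two are close, which lowers the complex and the transition state by a few kcal/mol against the separated molecules (basis-set superposition).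

Now we turn to the single points on our geometries. The first of them carries an 8.9 kcal/mol barrier in electronic energy above the separated molecules at B3LYP/6-31G(d)//B3LYP-D3(BJ)/def2-SVP in the gas phase. The second carries a 3.9 kcal/mol barrier in electronic energy above the separated molecules at ωB97M-V/def2-TZVP//B3LYP-D3(BJ)/def2-SVP in the gas phase.

What about the whole step, from the two reactants to `C=C[C@H]1C[C@@H](OC)CN1C`? At the optimisation geometries we write down a reaction energy of -56.1 kcal/mol in electronic energy between the separate, relaxed molecules of the two sides at B3LYP-D3(BJ)/def2-SVP in the gas phase. The first single point supplies a reaction energy of -53.7 kcal/mol in electronic energy between the separate, relaxed molecules of the two sides at B3LYP/6-31G(d)//B3LYP-D3(BJ)/def2-SVP in the gas phase. The second supplies a reaction energy of -65.8 kcal/mol in electronic energy between the separate, relaxed molecules of the two sides at ωB97M-V/def2-TZVP//B3LYP-D3(BJ)/def2-SVP in the gas phase.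

Now we take the shifts of the barrier against the optimisation level, in the same order of levels. Set against B3LYP-D3(BJ)/def2-SVP, B3LYP/6-31G(d)//B3LYP-D3(BJ)/def2-SVP raises the barrier, counted from the separated molecules, by 7.2 kcal/mol; both barriers are in electronic energy in the gas phase. Set against B3LYP-D3(BJ)/def2-SVP, ωB97M-V/def2-TZVP//B3LYP-D3(BJ)/def2-SVP raises the barrier, counted from the separated molecules, by 2.2 kcal/mol; both barriers are in electronic energy in the gas phase.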